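Which bonds change in `O=[S@@:1](c1c(F)c(F)c(F)c(F)c1F)[O:6][CH2:8][C:9]#[CH:2]>>O=[S@:1](c1c(F)c(F)c(F)c(F)c1F)([CH:2]=[C:9]=[CH2:8])=[O:6]`, and how high is the barrier of this step?

C2-S1 has to form, and C8-O6 has to break. As drawn, from left to right, this step is a [2,3] rearrangement of a propargyl sulfinate to an allenyl sulfone.

In the reactant, S1 has three neighbours: an oxygen joined by a double bond, a carbon of a benzene ring that bears fluorine on its five other carbons, and O6, joined by a single bond. O6 links S1 to the methylene carbon C8. C8 is bonded to C9, and C9 is joined by a triple bond to the terminal carbon C2, which bears one hydrogen.

In the product, S1 has four neighbours: two oxygens joined by double bonds, the fluorinated ring and C2. O6-S1 rises to a double bond, and O6 has no bond to carbon. C9-C8 rises to a double bond. C2-C9 is drawn triple in the reactant and double in the product. C9 bears no hydrogen and stands in the middle of two adjacent double bonds. C8 is a terminal methylene carbon, and C2 carries S1 and its one hydrogen. At the saddle point the reacting atoms form a ring of five atoms: S1, O6, C8, C9 and C2.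

Barriers are heights above the reactant at its lowest located minimum; one level serves throughout, B3LYP-D3(BJ)/def2-SVP, and the energies are electronic; a solvent model enters by single points alone, on the geometries optimised in the gas phase. The barrier of this step is 38.9 kcal/mol in the gas phase, 37.0 kcal/mol in a conductor-like polarizable continuum model of acetonitrile; that makes a shift of -1.9 kcal/mol. Looking at all 79 counted steps of this class, eight of ten shifts lie from -3.1 kcal/mol to -1.3 kcal/mol, around a median of -1.9 kcal/mol; this step belongs to those counted and lies within that span. Where a further step of this class comes in, the class's rule gives that step's barrier in the conductor-like model of acetonitrile as the one in the gas phase less 1.9 kcal/mol; the margin that goes with the estimate is 1.2 kcal/mol (so far does the span reach from its median); that margin is on the change of medium alone; at 1.2 kcal/mol the margin is over half of the median's 1.9 kcal/mol: the rule says which way the barrier shifts rather than how far. For the step at hand, 38.9 kcal/mol less 1.9 kcal/mol gives 37.0 kcal/mol, the very value computed in the conductor-like model of acetonitrile, to the tenth; had nothing been taken off, 1.9 kcal/mol would lie between the two. Oxidised sulfur needs a larger basis than def2-SVP. This step's gas-phase barrier is better taken from ωB97M-V/def2-TZVP, which on the same geometries gives 33.4 kcal/mol.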